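Take the step as drawn, and read the groups on and next to the reacting atoms straight from the structures: `N#C[C:9]1=[C:1](C#N)[C@@:8]2(C3CCC3)[CH:10]=[CH:6][C@@H:4]1[CH2:7][CH2:5]2>>N#C[c:9]1[c:1](C#N)[c:8](C2CCC2)[cH:10][cH:6][cH:4]1.[CH2:7]=[CH2:5]`. As drawn, from left to right, this step is a retro-Diels-Alder loss of an alkene from a bicyclooctadiene to an arene.

What does the reactant look like? Two bridgehead carbons, C8 and C4, are joined by three bridges of two carbons each. One bridge is C1 and C9, joined by a double bond. The second is C10 and C6, also joined by a double bond. The third is the saturated pair C5 and C7, two methylene carbons.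

What sits on the bridgeheads? C8 carries a cyclobutyl group, and C4 carries a hydrogen. And next to them? C1, the neighbour of C8, and C9, the neighbour of C4, each carry a cyano group, while C10 and C6 each carry a hydrogen.

Which bonds change? Two bonds break: C8-C5 and C4-C7. That takes the saturated bridge out of the bicycle, and C7-C5 rises to a double bond. No bond forms between atoms that were apart. Four bonds, single as drawn in the reactant, gain double-bond character: C8-C1, C8-C10, C9-C4 and C4-C6. The two drawn double bonds, C1-C9 and C6-C10, go down in bond order.

What comes out? The six carbons C8, C1, C9, C4, C6 and C10 now make up an arene ring. On it, C8 bears the cyclobutyl group, C1 and C9 bear the cyano groups, and C4, C6 and C10 bear hydrogens. The other product is ethene, made of C5 and C7.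

Electronic energies in the gas phase, barriers from the reactant at its lowest located minimum; both levels on geometries from B3LYP-D3(BJ)/def2-SVP. This step's barrier is 28.8 kcal/mol at B3LYP-D3(BJ)/def2-SVP and 26.1 kcal/mol at B3LYP-D3(BJ)/def2-TZVP: it moves by -2.7 kcal/mol. That move has a median of -2.5 kcal/mol in its class (78 steps computed alike) and runs from -2.8 kcal/mol to -2.1 kcal/mol in eight of ten: this step lies inside that span. A next step of this class computed alike: its barrier at B3LYP-D3(BJ)/def2-SVP plus the class's median, give or take 0.4 kcal/mol, is what to expect at B3LYP-D3(BJ)/def2-TZVP: it held in eight of ten or more of these steps. Tried on this step: 26.3 kcal/mol expected, 26.1 kcal/mol found at B3LYP-D3(BJ)/def2-TZVP: off by 0.2 kcal/mol, inside the allowance. B3LYP-D3(BJ)/def2-TZVP puts this step's barrier too low: on the same geometries ωB97M-V/def2-TZVP gives 35.2 kcal/mol.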